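The forecaster's eye goes first to the reaction as drawn, `CC/[CH:4]=[N+:7](\C)[CH2-:6].CC[C:8]#[CH:1]>>CC[C@@H:4]1[N:7](C)[CH2:6][C:8](CC)=[CH:1]1`. The forecaster reasoned that a three-atom unit running from C6 through N7 to C4 would add across the triple bond between C8 and C1. The step drawn here, read from left to right, is a 1,3-dipolar cycloaddition of an azomethine ylide to an alkyne. Partner A is `[CH2-:6]/[N+:7](C)=[CH:4]/CC`, which bears C4, C6 and N7, and partner B is `[CH:1]#[C:8]CC`, which bears C1 and C8.

Read off the drawing, C4 carries an ethyl group and one hydrogen and stands doubly bonded to N7, which carries a methyl group and the formal positive charge. C6 is a methylene end with the formal negative charge, singly bonded to N7. In partner B, C8 carries the second ethyl group, and C1, at the end of the triple bond, carries one hydrogen. The product shows what has to change. C4-C1 forms and C6-C8 forms, and these two new bonds close a ring of five atoms: C4, N7, C6, C8 and C1. C4-N7 drops to a single bond, the link between C1 and C8 is drawn double in the product, and N7 ends as a neutral ring nitrogen that still bears its methyl group.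

From these structures the forecaster reasoned that partner A would be strongly electron-rich and high in energy. It reasoned that an alkyl group on one terminus, hydrogens alone on the other and a methyl on nitrogen would give such a dipole. It judged that partner B should be a poorer partner than an electron-poor alkene, since a plain alkyl-substituted terminal alkyne would carry no activating group. The forecaster expected the high energy of partner A to drive the reaction. It concluded that the barrier should be low but not negligible. The forecaster argued that a strongly exothermic ring closure from a high-lying dipole would reach its transition state with little bond formation. It inferred that both forming bonds should still be long at that point. It concluded that the transition state would be early.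

Now the calculation takes over. What follows is electronic energy at ωB97M-V/def2-TZVP on geometries from B3LYP-D3(BJ)/def2-SVP in the gas phase, with each barrier counted from the complex of the two partners, wherever nothing else is named. The energy of the whole step comes first: the path has a -83.4 kcal/mol reaction energy between the minima at the two ends of the path, in electronic energy at ωB97M-V/def2-TZVP//B3LYP-D3(BJ)/def2-SVP in the gas phase. How high is the climb to the saddle point? With the saddle point and the minima on both sides kept as optimised at B3LYP-D3(BJ)/def2-SVP, the barrier in electronic energy above the complex of the two partners in the gas phase comes to 1.7 kcal/mol at B3LYP-D3(BJ)/def2-SVP, 2.6 kcal/mol at B3LYP-D3(BJ)/def2-TZVP, 2.3 kcal/mol at M06-2X/6-31G(d), 1.4 kcal/mol at PBE0-D3(BJ)/def2-TZVP and 2.7 kcal/mol at ωB97M-V/def2-TZVP. The blind forecast of 13.0 kcal/mol for the barrier in electronic energy above the complex of the two partners at ωB97M-V/def2-TZVP//B3LYP-D3(BJ)/def2-SVP in the gas phase proved 10.3 kcal/mol too high.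

The geometry of that saddle point is the next question, and the reacting atoms there form a ring of five atoms. The optimised structure has C4-C1 measuring 2.55 Å at the transition state. The forecast of 2.38 Å for C4-C1 proved 0.17 Å too short. The other forming bond stands with C6-C8 measuring 2.58 Å. The forecast of 2.22 Å for C6-C8 proved 0.36 Å too short. For comparison, the path ends with C4-C1 measuring 1.52 Å at the product end of the path and C6-C8 measuring 1.52 Å.

Lengths are one measure of the change at the saddle point, and electronic structure offers two others. By bond order is meant the Wiberg bond order in the IAO basis, by charge the IAO charge, at B3LYP-D3(BJ)/def2-SVP. How far have the new bonds come? The bond order of C4-C1 at the transition state, 0.17, and that of C6-C8, 0.17, are about the same. C4-C1 and C6-C8 are about equally far along at the transition state. On the side of the old bonds, the saddle point has a bond order of 2.68 for C1-C8 at the transition state, a bond order of 1.35 for C4-N7 and a bond order of 1.33 for C6-N7.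

The charges come next, taken across the gap between the molecules. Partner A has given up 0.11 e of charge at the transition state, and partner B has taken up 0.11 e of charge at the transition state. The methylene end of the three-atom unit appears as C6 with a charge of -0.40 e at the reactant end of the path, and then as C6 with a charge of -0.34 e at the transition state. The ethyl-bearing end appears as C4 with a charge of -0.20 e at the reactant end of the path, and then as C4 with a charge of -0.14 e at the transition state.

What remains is the look of the path as a whole. The path runs in two stages through a single transition state, with no minimum between them. The two forming bonds have made 15% of their change in bond order on average at the transition state. The blind forecast that the transition state would be early holds: the saddle point is early.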